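Which bonds have to be made and broken between the labelled atoms in `C[C:7]1=[C:4](c2cccc(C#N)c2)[N:5](C)[C:2](=[O:6])[C:3]1=O>>C[C:7](/[C:4](c1cccc(C#N)c1)=[N:5]/C)=[C:3]=O.[C-:2]#[O+:6]`, and how high is the barrier of the step?

The step drawn here, read from left to right, is a loss of carbon monoxide from a pyrrole-2,3-dione to an imidoylketene.

Two bonds have to break, N5-C2 and C2-C3, and both belong to C2. No new bond is needed between atoms that are apart in the reactant: the other four changes lie in bonds already present. The reactant is a five-membered ring of C7, C4, N5, C2 and C3. C2 is a ring carbonyl carbon, carries O6, and is bonded to N5 and C3. C3 is another ring carbonyl carbon, with its own oxygen, and is bonded to C7. C7 and C4 are joined by the double bond of the ring. C7 carries a methyl group, C4 carries a phenyl ring with a cyano group in the meta position, and N5 carries a methyl group. These three substituents are the same on both sides of the reaction as drawn.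

C2 leaves the ring with O6, and these two atoms are the carbon monoxide of the products, with C2-O6 drawn as a triple bond. The other product is an open chain. N5-C4 rises to a double bond, and N5 now has only C4 and its methyl group as neighbours. C7-C4 drops to a single bond. C3-C7 rises to a double bond, and C3 is now the central ketene carbon, bonded only to C7 and its oxygen.

Gas phase, electronic energies, barriers from the reactant at its lowest located minimum; the geometries come from B3LYP-D3(BJ)/def2-SVP.

47.4 kcal/mol at M06-2X/def2-TZVP, 47.2 kcal/mol at ωB97M-V/def2-TZVP: this step's barrier moves by -0.2 kcal/mol between the two.

The 176 steps of its class computed alike show +0.1 kcal/mol in the median for that change, eight of ten between -0.3 kcal/mol and +0.5 kcal/mol: this step lies inside that span.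

Between M06-2X/def2-TZVP and ωB97M-V/def2-TZVP the class's median move is small, +0.1 kcal/mol: on a next step of this class computed alike it is the allowance that counts: 0.4 kcal/mol around the barrier at M06-2X/def2-TZVP with the median added, as in eight of ten or more of these steps.

This step's own sum, 47.5 kcal/mol, misses its barrier at ωB97M-V/def2-TZVP by 0.3 kcal/mol: within the allowance; without the median added the miss is 0.2 kcal/mol; this step is one of the 176 steps counted.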